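A: Every atom keeps its bonded partners through the step, and start and end are drawn alike. Take case A, `c1ccc(cc1C(N(C)[C@@H]1CC[CH2:7][C@@H:2](C1)[C:3]([NH:4][c:5]1n(C(C)C)cnc1C)=[O:6])=O)C(F)(F)F`, and case B, `n1c(-c2ccccc2)[cH:11][c:10]([NH:13][C:14](=[O:12])[C:8](C)([CH3:15])C)nc1-c1ccccc1`.

B: Each shows a turn about the carbon-nitrogen bond of an N-aryl amide.

A: At the axis the two look alike: each nitrogen holds one hydrogen and one ring carbon, and each carbonyl carbon holds one saturated carbon. The neighbours differ. N4 sits on a five-membered ring with two ring nitrogens, whereas N13 sits on a six-membered ring with two ring nitrogens and two phenyl groups. C3 joins a carbon of a saturated six-membered ring, whereas C14 joins a carbon bearing three methyl groups.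

B: Where do the numbers come from?

A: Structures and energies rest on a neural network potential, OrbMol v2.

B: Which groups swap sides in case A?

A: H4 and C5 of case A trade places: H4 is on the side of O6 in the form it leaves, C5 in the form it reaches. The dihedral angle O6-C3-N4-H4 of case A reads 78° in the transition structure, against about -5° in the form it leaves and about 180° in the form it reaches. In the form it leaves the dihedral angle O6-C3-N4-C5 of case A is about -170°, at the transition state -56°, in the form it reaches about 5°. At the saddle point both groups on N4 of case A lean toward O6, one on each face of the carbonyl plane.

B: What happens at the axis and around the nitrogen?

A: In the form it leaves C3-N4 of case A is 1.38 Å, at the saddle point 1.45 Å, in the form it reaches 1.37 Å. The sum of the three bond angles at N4 of case A is 359° in the form it leaves, about 340° in the transition state and 360° in the form it reaches. At the saddle point C3-O6 of case A comes to 1.20 Å; it is 1.22 Å in the form it leaves and 1.22 Å in the form it reaches.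

B: Does anything move beyond the axis?

A: C3-C2 of case A turns as well on the way. In the form it leaves the torsion angle N4-C3-C2-C7 of case A is about -70°, at the saddle point -90°, in the form it reaches about -110°.

B: And the energies?

A: The measure is gas-phase electronic energy, from the starting form.

B: The computation yields a barrier of 16.1 kcal/mol for case A.

A: A single starting conformer stands behind each barrier.

B: The step of case A ends 1.0 kcal/mol above its start, and the table holds a barrier of 15.1 kcal/mol for the way back of case A.

A: Now the other one. In the form it leaves C10 of case B stands on the side of O12, and in the form it reaches H13 does. In the form it leaves the torsion O12-C14-N13-H13 of case B is about 170°, at the saddle point 82°, in the form it reaches about 10°. The torsion O12-C14-N13-C10 of case B is about -5° in the form it leaves, -62° at the saddle point and about -150° in the form it reaches. At the transition state both groups on N13 of case B lean toward O12, one on each face of the carbonyl plane.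

B: And at its axis?

A: C14-N13 of case B is 1.39 Å in the form it leaves, 1.46 Å at the saddle and 1.40 Å in the form it reaches. The angle sum at N13 of case B moves from 360° through about 350° at the saddle to 358°. C14-C8 of case B reads 1.52 Å at the saddle point, against 1.54 Å in the form it leaves and 1.53 Å in the form it reaches.

B: Which neighbours move along?

A: The group joined through C8-C14 of case B turns as well. The dihedral angle C15-C8-C14-O12 of case B goes from about 80° in the form it leaves to 120° at the saddle and to about -150° in the form it reaches. The group joined through N13-C10 of case B turns as well. The departure from flat about N13-C10 of case B stays at about 20° throughout.

B: Its energies then?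

A: Our profile has a climb of 6.2 kcal/mol to the saddle point for case B. Counted from the start, the final form of case B is 1.2 kcal/mol higher, and the last entry is a barrier of 5.0 kcal/mol for the way back of case B.

B: How do the two compare?

A: The barrier of case A is 9.9 kcal/mol higher than that of case B.

B: Does that gap belong to the axis alone?

A: These molecules differ in more than the groups next to the axis.

B: What stands behind the energies themselves?

A: OrbMol v2 approximates ωB97M-V with def2-TZVPD.

B: How many saddle points did we look for?

A: One transition state was computed per molecule, and more may exist.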